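Notes to self, starting from the drawing of `C/[N:2]=[CH:3]/[CH:1]=[C:4](\[CH3:8])c1cccnc1`. N2 carries a methyl group and is double-bonded to C3. C3 bears one hydrogen and links to C1, which is double-bonded to C4. C4 carries a pyridine ring and the methyl carbon C8, and H8 is one of the hydrogens on C8.

The step as drawn: `C/[N:2]=[CH:3]/[CH:1]=[C:4](/c1cccnc1)[CH3:8]>>C[NH:2]/[CH:3]=[CH:1]\[C:4](c1cccnc1)=[CH2:8]`

As drawn, from left to right, this step is a [1,5] sigmatropic shift of hydrogen from a methyl group, cis to the imine carbon and facing the lone pair of nitrogen, to the nitrogen of a 1-azadiene, giving a dienamine.

Reading the two sides: H8-C8 breaks and H8-N2 forms. C8-C4 and C1-C3 rise to double bonds, while C4-C1 and C3-N2 drop to single bonds.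

How high should this be? The forecaster reasoned that the chain had to fold into a planar cisoid arrangement at some cost against the extended lowest minimum. It thought the bent path of the hydrogen between carbon and nitrogen would keep the intrinsic barrier high. The basic nitrogen end should help somewhat, and the pyridyl group and the growing diene should ease the carbon end. The forecaster concluded that the barrier would lie above polar proton transfers and a little below the hardest all-carbon shifts.

And the energy of the product? Trading a carbon-nitrogen double bond for a carbon-carbon one should cost energy, and replacing the trisubstituted alkene with a terminal methylene should cost more. The conjugated dienamine should pay some of that back, with the nitrogen lone pair feeding through the diene and, the forecaster mistakenly thought, into the ring, which is in fact cross-conjugated at C4 and out of the lone pair's reach. The forecaster judged that the bond preference would win in the gas phase and expected a step ending uphill.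

Here the level is ωB97M-V/def2-TZVP//B3LYP-D3(BJ)/def2-SVP in the gas phase, energies are told in electronic energy and a barrier is measured from the reactant at its lowest located minimum, save where something else is named.

The calculation arrives at a barrier that comes to 29.3 kcal/mol above the reactant at its lowest located minimum, in electronic energy at ωB97M-V/def2-TZVP//B3LYP-D3(BJ)/def2-SVP in the gas phase.

The blind forecast of 33.0 kcal/mol for the barrier in electronic energy above the reactant at its lowest located minimum at ωB97M-V/def2-TZVP//B3LYP-D3(BJ)/def2-SVP in the gas phase came out 3.7 kcal/mol too high.

Zero-point energy is the energy of vibration that a molecule keeps even at absolute zero.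

With that term included, the step has a barrier that comes to 26.5 kcal/mol above the reactant at its lowest located minimum, in electronic energy with zero-point energy at ωB97M-V/def2-TZVP//B3LYP-D3(BJ)/def2-SVP in the gas phase.

Next stop is enthalpy, with a barrier that comes to 25.9 kcal/mol above the reactant at its lowest located minimum, in enthalpy at ωB97M-V/def2-TZVP//B3LYP-D3(BJ)/def2-SVP in the gas phase.

Free energy in its harmonic form comes as a barrier that comes to 27.4 kcal/mol above the reactant at its lowest located minimum, in free energy (harmonic, 1 atm) at ωB97M-V/def2-TZVP//B3LYP-D3(BJ)/def2-SVP in the gas phase.

Treating the low modes after Grimme brings a barrier that comes to 27.2 kcal/mol above the reactant at its lowest located minimum, in free energy (low modes after Grimme, 1 atm) at ωB97M-V/def2-TZVP//B3LYP-D3(BJ)/def2-SVP in the gas phase.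

Switching the standard state, the harmonic treatment has a barrier that comes to 27.4 kcal/mol above the reactant at its lowest located minimum, in free energy (harmonic, 1 M) at ωB97M-V/def2-TZVP//B3LYP-D3(BJ)/def2-SVP in the gas phase.

The Grimme treatment at that standard state has a barrier that comes to 27.2 kcal/mol above the reactant at its lowest located minimum, in free energy (low modes after Grimme, 1 M) at ωB97M-V/def2-TZVP//B3LYP-D3(BJ)/def2-SVP in the gas phase.

Now where the step leads. The path ends on a 2.3 kcal/mol reaction energy between the minima at the two ends of the path, in electronic energy at ωB97M-V/def2-TZVP//B3LYP-D3(BJ)/def2-SVP in the gas phase.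

Those two minima also show a 2.5 kcal/mol reaction energy between the minima at the two ends of the path, in electronic energy at B3LYP-D3(BJ)/def2-SVP in the gas phase.

The step as a whole comes to a 4.1 kcal/mol reaction energy between the reactant and the product, each at its lowest located minimum, in electronic energy at ωB97M-V/def2-TZVP//B3LYP-D3(BJ)/def2-SVP in the gas phase.

The blind forecast of 4.0 kcal/mol for the reaction energy in electronic energy between the reactant and the product, each at its lowest located minimum at ωB97M-V/def2-TZVP//B3LYP-D3(BJ)/def2-SVP in the gas phase came out 0.1 kcal/mol too low, which counts as a hit.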